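Exam question: follow the step `Clc1ccc(/[CH:4]=[S+:6]/[O-:3])cc1.C[C:2]#[C:1]C(F)(F)F>>C[C:2]1=[C:1](C(F)(F)F)[O:3][S:6][C@@H:4]1c1ccc(Cl)cc1` along its path, and state where its transition state lies and how high its barrier stands.

The answer starts at the reactant end of the path, with the two partners as drawn. One partner, `Clc1ccc(/[CH:4]=[S+:6]/[O-:3])cc1`, has C4 carrying one hydrogen and a benzene ring with a chlorine atom opposite the point of attachment. C4 is double-bonded to S6, and S6 is single-bonded to O3. S6 bears the formal positive charge and O3 the formal negative one. The other partner, `C[C:2]#[C:1]C(F)(F)F`, has a triple bond between C2 and C1. C2 carries a methyl group and C1 a trifluoromethyl group.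

As drawn, from left to right, this step is a 1,3-dipolar cycloaddition of a sulfine (a thiocarbonyl oxide) to an alkyne.

The product, `C[C:2]1=[C:1](C(F)(F)F)[O:3][S:6][C@@H:4]1c1ccc(Cl)cc1`, shows what has to happen. Two bonds form, C4-C2 and O3-C1. The product has a ring of five atoms, running through C4, C2, C1, O3 and S6. C4-S6 drops to a single bond. C2-C1 is drawn as a double bond in the ring, where the alkyne has a triple bond. C2 keeps its methyl group, C1 keeps its trifluoromethyl group, and C4 keeps its hydrogen and its chlorine-bearing ring. The ring as drawn carries no formal charges.

Throughout, energies are given in electronic energy at B3LYP-D3(BJ)/def2-SVP in the gas phase, unless something else is named, and a barrier is counted from the complex of the two partners. For the changing bonds, the bond orders are of Wiberg's kind, in the IAO basis and the charges are IAO charges.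

Along the path the bonds change in one stage.

Where does the transition state lie? The transition state lies at 42% of the stretch of the path in which the bonds change.

How high does it stand? The climb comes out as a barrier of 17.2 kcal/mol in electronic energy above the complex of the two partners at B3LYP-D3(BJ)/def2-SVP in the gas phase. Beside it stands a barrier of 24.1 kcal/mol in electronic energy above the complex of the two partners at ωB97M-V/def2-TZVP//B3LYP-D3(BJ)/def2-SVP in the gas phase.

How far have the bond changes come at that point? Judged by how far the bond changes have come at the transition state, 30% on average (under 40% early, over 60% late), the transition state is early; the per cent of the stretch says where it lies on the way, which is another measure.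

What lengths and bond orders do C4-C2 and O3-C1 have at the transition state? 42% into the stretch of the path in which the bonds change, the electronic energy at B3LYP-D3(BJ)/def2-SVP in the gas phase stands at 17.2 kcal/mol above the complex of the two partners; C4-C2 is 2.31 Å long (bond order 0.29), O3-C1 is 2.05 Å long (0.32).

Towards the ring, C4-C2 and O3-C1 are again the bonds to look at: 99% into that stretch the energy stands at -32.3 kcal/mol; C4-C2 is 1.63 Å long (bond order 0.93), O3-C1 is 1.41 Å long (1.00).

At 99% of that stretch the path is not yet at its end: the energy there lies 20.1 kcal/mol above the minimum at the product end of the path. For the whole step, the calculation gives a -52.4 kcal/mol reaction energy in electronic energy between the minima at the two ends of the path at B3LYP-D3(BJ)/def2-SVP in the gas phase. The def2-SVP basis is too small for the bonds of oxidised sulfur. With the geometries unchanged, a better level, ωB97M-V/def2-TZVP, gives this step a reaction energy of -46.2 kcal/mol.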